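The drawn structure is `c1cc([c:4](cc1)[NH:2][C:1](=[O:6])\[CH:3]=C(/C=C/C=C(/C=C/C1C(CC[C@@H](C=1C)n1ccnc1)(C)C)C)C)O`. Start at the cyclohexene ring, which bears a pair of methyl groups on one carbon, a methyl group on its alkene and, at the stereocentre, an imidazole ring bonded through nitrogen. From the other alkene carbon a chain of alternating double and single bonds runs out, with methyl branches along the way, and ends at C3, which is bonded to the carbonyl carbon C1. C1 carries O6 and N2. N2 carries H2 and C4, a carbon of a phenyl ring with a hydroxyl group on the neighbouring ring position. No bond forms or breaks: this is a turn about the bond from carbon to nitrogen of an N-aryl amide. The moving part is C1-N2, flanked by O6 and C3 on one end and by H2 and C4 on the other. A neural network potential named OrbMol v2 gave both energies and geometries. The drawing leaves several questions open. Which group stands beside O6 at each end of the motion? Does C1-N2 stretch on the way up? Does N2 keep its bonds in a single plane? Does the phenol ring stay still? What does the motion cost?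

In the starting form C4 stands on the side of O6, and in the final form H2 does. At the top of the barrier the torsion angle O6-C1-N2-H2 comes to 67°; it is about 180° in the starting form and about 15° in the final form. The dihedral angle O6-C1-N2-C4 passes from about 0° through -62° at the top of the barrier to about -175°. At the top of the barrier C4 and H2 straddle the carbonyl plane and lean toward O6. C1-N2 is 1.37 Å in the starting form, 1.45 Å at the top of the barrier and 1.38 Å in the final form. The angle sum at N2 is 360° in the starting form, about 340° at the top of the barrier and 360° in the final form. Around the carbonyl carbon, the remaining bonds read as follows: C1-O6 is 1.22 Å in the starting form, 1.21 Å at the top of the barrier and 1.22 Å in the final form, and C1-C3 passes from 1.49 Å through 1.47 Å at the top of the barrier to 1.48 Å. A turn about N2-C4 comes with the motion.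

Now the energies. The scale is gas-phase electronic energy, from the first minimum, except where stated. The forward step costs a 15.7 kcal/mol barrier in electronic energy. One starting conformer lies behind the barrier. The same step carries a barrier of 15.0 kcal/mol in free energy (298 K, one atmosphere, Grimme's treatment of low modes). The end lies 3.3 kcal/mol above the start in electronic energy. OrbMol v2 approximates ωB97M-V in def2-TZVPD. The profile also holds 12.4 kcal/mol in electronic energy for the reverse step. In free energy at 298 K, the end minus the start is 3.2 kcal/mol. Just one of the two paths over the top was calculated.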